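To the forecaster, the first thought on seeing `C[C:1](C)([N+:8](=O)[O-])[CH2:9][OH:7]` and `C[C:1](C)([OH:7])[CH2:9][N+:8](=O)[O-]` was that the nitro group and the hydroxyl group would trade places across the bond that joins C1 and C9 in one motion. As drawn, C1 carries two methyl groups and the nitro nitrogen N8. Its neighbour C9 is a methylene carbon that carries the hydroxyl oxygen O7. In the product O7 stands on C1 and N8 stands on C9. Two bonds break, C1-N8 and C9-O7, and two bonds form, C1-O7 and C9-N8. The four reacting atoms are C1, C9, O7 and N8, so they close a ring of four atoms.

The forecaster reasoned that, with no intermediate to rest in, both migrating groups would have to bridge the two carbons at once. It reasoned that each migrating atom would then carry two partial bonds, and that the carbon framework would carry separated charge. The forecaster judged the two groups to be unequal as bridging partners. The oxygen was expected to span the two carbons by means of a lone pair. The nitro nitrogen was thought to be short of electrons already, so its bridging was expected to be costly. The forecaster argued that the two methyl groups on C1 would support positive character there and would help the nitro group to leave. It thought that the same carbon would still have to accept the oxygen, and that the methylene carbon C9 would get no such help. From these points the forecaster concluded that the barrier should lie beyond what heat could supply. The forecaster expected the bridging at so costly a saddle point to be close to symmetric, so the transition state should be central. For the two breaking bonds it expected both to be stretched beyond normal single bonds. The forecaster guessed that C9-O7 would be the shorter of the two, since oxygen was thought to bridge more readily than the nitro nitrogen.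

The geometry comes before any energy. In the optimised reactant the two bonds that break start with C9-O7 at 1.41 Å at the reactant end of the path and C1-N8 at 1.54 Å. At the saddle point the oxygen side of the four-membered ring is taken up next, and the calculation finds C9-O7 at 1.72 Å at the transition state. On this length, the forecast of 1.95 Å for C9-O7 came out 0.23 Å too long. The partner bond of O7 is the one to C1, and C9-O7 at the transition state, 1.72 Å, is shorter than C1-O7, 1.88 Å. On the nitrogen side the optimised structure has C1-N8 at 2.56 Å at the transition state. The forecast of 2.15 Å for C1-N8 came out 0.41 Å too short. The new bond of N8 appears there with C9-N8 at 2.27 Å, against C9-N8 at 1.50 Å at the product end of the path.

Lengths alone leave open how far each bond has changed, and bond orders answer that question. As a convention, bond orders are Wiberg bond orders in the IAO basis and charges are IAO charges, at B3LYP-D3(BJ)/def2-SVP. For the two breaking bonds, the bond order of C1-N8 at the transition state, 0.07, is smaller than that of C9-O7, 0.55. For the two forming bonds, the bond order of C1-O7 at the transition state, 0.43, is larger than that of C9-N8, 0.19. Put as progress, C1-N8 stands at 92% of its change in bond order at the transition state, whereas C9-N8 stands at 21% of its change in bond order. For the two bonds of the oxygen atom, C9-O7 and C1-O7 are about equally far along at the transition state. As for the sequence, along the path C9-N8 lags behind C1-N8, and the path has a single stage. The charges on the two atoms of the departing bond are set beside their values in the reactant. The nitrogen atom carries 0.54 e on N8 at the reactant end of the path and 0.26 e on N8 at the transition state. The tertiary carbon carries 0.09 e on C1 at the reactant end of the path and 0.27 e on C1 at the transition state. Over the whole ring, on average the four forming and breaking bonds stand at 51% of their change in bond order. Where the saddle point lies on the path is then settled: the blind forecast that the transition state would be central holds: this is a central transition state.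

The energies come at the end. Their convention is this: unless something else is named, an energy here is an electronic energy at ωB97M-V/def2-TZVP on geometries from B3LYP-D3(BJ)/def2-SVP in the gas phase, and a barrier is counted from the minimum at the reactant end of the path. Between the two minima the computed path gives a reaction energy of -1.4 kcal/mol in electronic energy between the minima at the two ends of the path at ωB97M-V/def2-TZVP//B3LYP-D3(BJ)/def2-SVP in the gas phase. The climb to the four-membered saddle point comes out as a 73.5 kcal/mol barrier in electronic energy above the minimum at the reactant end of the path at ωB97M-V/def2-TZVP//B3LYP-D3(BJ)/def2-SVP in the gas phase. For this height, the blind forecast of 58.0 kcal/mol for the barrier in electronic energy above the minimum at the reactant end of the path at ωB97M-V/def2-TZVP//B3LYP-D3(BJ)/def2-SVP in the gas phase came out 15.5 kcal/mol too low.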